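Both paths start from the same two molecules and end in the same kind of ring. `C[C:3]#[N+:9][CH2-:2]` has C3 joined to N9 by a triple bond, a methyl group on C3, a formal plus charge on N9 and a formal minus charge on the methylene carbon C2. `C[C:4]#[C:8]c1cccc(Cl)c1` has a triple bond between C4 and C8, with a methyl group on C4 and a chlorophenyl ring on C8. On either path each end of the chain C2, N9, C3 takes one carbon of that triple bond in the same step, and two new carbon-carbon bonds form. Each product as drawn holds a five-membered ring with one nitrogen in it.

Which carbon goes to which end? Path 2 is drawn as `C[C:3]#[N+:9][CH2-:2].C[C:4]#[C:8]c1cccc(Cl)c1>>C[C:3]1=[N:9][CH2:2][C:4](C)=[C:8]1c1cccc(Cl)c1`. There C3-C8 forms and C2-C4 forms, and the chlorophenyl ring ends up on the ring carbon bonded to C3. Path 1 is drawn as `C[C:3]#[N+:9][CH2-:2].C[C:4]#[C:8]c1cccc(Cl)c1>>C[C:3]1=[N:9][CH2:2][C:8](c2cccc(Cl)c2)=[C:4]1C`. Here C3-C4 forms and C2-C8 forms, and the chlorophenyl ring ends up on the ring carbon bonded to C2. The two products are isomers, with the methyl group and the chlorophenyl ring swapped between two neighbouring ring carbons. Which barrier does each orientation show, and where do the two transition states differ?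

Two measures need naming here: the bond orders are of Wiberg's kind, in the IAO basis and the charges are IAO charges, at B3LYP-D3(BJ)/def2-SVP. How far has each path come at its transition state? In the calculation, the transition state is early in both paths. Beside that, the two paths are about the same in the mean share of their change in bond order that the two forming bonds have made and the synchronicity, all at the transition state.

How high is each barrier? Energies now enter: what follows is electronic energy at ωB97M-V/def2-TZVP on geometries from B3LYP-D3(BJ)/def2-SVP in the gas phase wherever nothing else is named, with each barrier counted from the separated molecules. For the two orientations, the barrier in electronic energy above the separated molecules at ωB97M-V/def2-TZVP//B3LYP-D3(BJ)/def2-SVP in the gas phase on path 2, 8.8 kcal/mol, and that on path 1, 9.0 kcal/mol, are about the same.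

Does a gap separate the two paths? The barrier in electronic energy above the separated molecules at ωB97M-V/def2-TZVP//B3LYP-D3(BJ)/def2-SVP in the gas phase of path 1 and that of path 2 lie 0.2 kcal/mol apart, which counts as about the same. Path 2 and path 1 lie too close to name a winner.

What of the two products? The reaction energy in electronic energy between the separate, relaxed molecules of the two sides at ωB97M-V/def2-TZVP//B3LYP-D3(BJ)/def2-SVP in the gas phase on path 2, -95.0 kcal/mol, and that on path 1, -95.3 kcal/mol, are about the same.

Where, then, do the transition states differ? The place to look is the four atoms that take the new bonds. Does the methylene carbon carry the same charge on both paths? The charge on C2 at the transition state of path 2, -0.28 e, is more negative than that at the transition state of path 1, -0.23 e. And C3, which bears the methyl group? The charge on C3 at the transition state of path 2, 0.08 e, is more positive than that at the transition state of path 1, 0.05 e.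

And the carbons of the old triple bond, C8 with its chlorophenyl ring and C4 with its methyl group? Path 2 has a charge of -0.09 e on C8 at the transition state of path 2 and a charge of -0.05 e on C4. Path 1 has a charge of -0.10 e on C8 at the transition state of path 1 and a charge of -0.04 e on C4.

The calculation also holds the pair of barriers at the geometry's own level: the barrier in electronic energy above the separated molecules at B3LYP-D3(BJ)/def2-SVP in the gas phase on path 2, 5.8 kcal/mol, and that on path 1, 6.0 kcal/mol, are about the same.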